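`CCC[C:5]1=[C:9](C(F)(F)F)[C@H:1]2CC[C@@H:3]1[C:4]2=[O:2]`

In the reactant, the bridgehead carbons C1 and C3 both carry the carbonyl carbon C4, and on the neighbouring alkene C9 bears the trifluoromethyl group and C5 a propyl group: `CCC[C:5]1=[C:9](C(F)(F)F)[C@H:1]2CC[C@@H:3]1[C:4]2=[O:2]>>CCC[C:5]1=[CH:3]CC[CH:1]=[C:9]1C(F)(F)F.[C-:4]#[O+:2]`. The step drawn here, read from left to right, is a cheletropic loss of carbon monoxide from a cyclic ketone to a diene. The reactant is a bridged bicyclic ketone with seven ring carbons. Its three bridges are the carbonyl carbon C4, the alkene pair C5 and C9, and a chain of two methylene groups. C1 and C3 each carry one hydrogen and are stereocentres. The product side holds two molecules. One is carbon monoxide, built from C4 and O2. The other is the diene, a six-membered carbocycle whose two double bonds are joined through C9-C5. The diene has no stereocentre. Two bonds break, C1-C4 and C3-C4, and no new bond joins atoms that are unbonded in the reactant. C1-C9 rises to a double bond, as does C5-C3, and C9-C5 drops to a single bond. C4-O2, a double bond in the ketone, is a triple bond in the product as drawn, with a formal negative charge on C4 and a formal positive charge on O2. C1 and C3 are the terminal carbons of the diene unit, and C9 and C5 its inner carbons. In this class one molecule becomes two; each reaction energy is the difference between the separate, relaxed molecules of the two sides: what the product side has, less what the reactant side has; geometries, harmonic frequencies and energies are all computed at B3LYP-D3(BJ)/def2-SVP in the gas phase; each species counts as an ideal gas at 1 atm, 298.15 K. For this step the calculation gives a reaction energy of 12.3 kcal/mol in electronic energy and of -1.8 kcal/mol in free energy: its correction is -14.1 kcal/mol. -11.4 kcal/mol is the entropy term by itself: splitting one molecule into two trades vibration for translation and rotation; the remaining -2.7 kcal/mol of the correction comes from zero-point energy and thermal enthalpy. Taking every class together, over 8,144 computed steps in which one molecule becomes two, none larger than 24 non-hydrogen atoms, the corrections centre on a median of -15.1 kcal/mol, with four in five between -17.1 kcal/mol and -13.3 kcal/mol; where no class is known, take 15.1 kcal/mol off the electronic reaction energy and keep a margin of 2.0 kcal/mol. That margin comes from the steps counted, most of which lose a small molecule, and does not hold for every class: many steps that split a molecule take off about 18 kcal/mol. -14.8 kcal/mol is the median correction of 454 counted steps of this one class; four in five of them lie from -15.3 kcal/mol to -14.1 kcal/mol; the step told here stands at the upper end of that range. For a further step of the class: take 14.8 kcal/mol off its electronic reaction energy to obtain the one in free energy; margin 0.7 kcal/mol (how far that range reaches from its median); such a margin covers the correction alone and says nothing of how accurate either reaction energy is. On this step, by the count of molecules alone, 12.3 kcal/mol less 15.1 kcal/mol gives -2.8 kcal/mol, 1.0 kcal/mol from the computed -1.8 kcal/mol: inside the count's margin of 2.0 kcal/mol. The class's rule on this step: 12.3 kcal/mol less 14.8 kcal/mol gives -2.5 kcal/mol, 0.7 kcal/mol from the computed -1.8 kcal/mol, inside the class's margin of 0.7 kcal/mol; the nearer estimate is the class's.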